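Question: in the step `Clc1cccc(C[S:2][O:6][CH2:3][C:1]#[CH:5])c1>>Clc1cccc(C[S@:2]([CH:5]=[C:1]=[CH2:3])=[O:6])c1`, which bonds change between the labelled atoms, and what barrier does the calculation give for it?

In the reactant `[CH:5]#[C:1][CH2:3][O:6][S:2]Cc1cccc(Cl)c1`, S2 carries a benzyl group whose benzene ring has a chlorine meta to the methylene, and S2 is also bonded to O6. O6 links S2 to C3, a methylene carbon with two hydrogens. C3 is bonded to C1, the inner carbon of a terminal alkyne, and C5, the outer carbon of that triple bond, carries the one alkyne hydrogen. The reacting atoms therefore lie in one open chain: S2, O6, C3, C1, C5.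

The step drawn here, read from left to right, is a [2,3]-sigmatropic rearrangement of a propargylic sulfenate to an allenyl sulfoxide.

Five bonds change, and each joins two of these atoms. C3-O6 breaks, which cuts the chain between the oxygen and its methylene. C5-S2 forms as a new bond and joins the alkyne end to the sulfur. C1-C3 rises to a double bond. C5-C1, a triple bond in the reactant, is a double bond in the product. O6-S2 rises to a double bond, and O6 keeps S2 as its only neighbour. At the saddle point the reacting atoms form a ring of five atoms. The benzyl group stays on S2, and neither its benzene ring nor its chlorine takes part in any bond change. New in the product `[CH2:3]=[C:1]=[CH:5][S@:2](=[O:6])Cc1cccc(Cl)c1` is the allene C5, C1, C3, attached through C5 to S2, and S2 is drawn as a stereocentre.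

Gas phase, electronic energies, barriers from the reactant at its lowest located minimum; the geometries come from B3LYP-D3(BJ)/def2-SVP. 21.8 kcal/mol at B3LYP-D3(BJ)/def2-SVP, 17.2 kcal/mol at B3LYP-D3(BJ)/def2-TZVP: this step's barrier moves by -4.6 kcal/mol between the two. Eight of ten of the 42 steps of its class computed alike show a move between -6.0 kcal/mol and -4.3 kcal/mol, with a median of -5.3 kcal/mol: this step lies inside that span. In eight of ten or more of these steps the class's median, added to the barrier at B3LYP-D3(BJ)/def2-SVP, gave the barrier at B3LYP-D3(BJ)/def2-TZVP to within 1.0 kcal/mol: on a next step of the class computed alike allow for that much. For this step too the sum came within the allowance: 16.5 kcal/mol, 0.7 kcal/mol from its barrier at B3LYP-D3(BJ)/def2-TZVP; with nothing added the two barriers lie 4.6 kcal/mol apart; this step is one of the 42 steps counted.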